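The bonds at stake appear in this step: `[Rh+2:1]<-1<-2<-3<-4(<-[n:4]5c(-c6ccccc6)nccc5-c5ccnc[cH:6]5)([O:3]C(C(C)(C)C)=[O:5])<-[c]5(C)[c]1([c-]4(C)[c]3(C)[c]52C)C>>[Rh+2:1]<-1<-2<-3<-45(<-[n:4]6c(-c7[c:6]5cncc7)ccnc6-c5ccccc5)(<-[O:3]=C([OH:5])C(C)(C)C)<-[c-]5(C)[c]4(C)[c]3(C)[c]2(C)[c]15C` As drawn, Rh1-C6 and H6-O5 form, and C6-H6 breaks. The step is a carbon-hydrogen cleavage at rhodium in which a bound carboxylate takes the hydrogen. At the start Rh1 bears pentamethylcyclopentadienyl and pivalate. The substrate sits on Rh1 through N4 of a pyrimidine ring, with a phenyl group on one neighbouring carbon and a pyridine ring on the other; C6 belongs to that pyridine ring and still carries H6. An arrow marks a ligand atom that lends electrons to the metal, and arrows from neighbouring carbons stand for one side-on hold. The whole is a singly charged cation, treated without a counterion. OrbMol v2 (a neural network potential) yielded geometries and energies.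

A blind forecast came first; it had the kind of step, the drawing and a short note on the start, and no number. The forecaster took the metal for a crowded cationic rhodium centre, reasoning that the strongly donating methyl-bearing ring tempered its appetite for electrons while the positive charge in the gas phase kept it electrophilic enough, and that O5, left free and helped by the electron-releasing tert-butyl group, was a fairly strong internal base. N4 seemed a good anchor, the metallacycle closed at C6 had a favourable size, and the electron-poor pyridine ring made H6 relatively acidic and stabilised the growing carbon-metal bond, all of which promised to lower the barrier somewhat. The phenyl group beside N4 appeared to crowd the metal, destabilising the start a little but also hindering the planar metallacycle, and the forecaster judged these effects to offset each other roughly, with some cost for turning the pyridine ring towards coplanarity. From this the forecaster pictured a proton-shuttle saddle point with a moderate barrier, fairly late in proton transfer, with H6 roughly shared between C6 and O5 and the forming metal-carbon bond still longer than the final one. The end was judged close to thermoneutral, a metal-carboxylate bond traded for a metal-aryl bond with the neutral acid kept on the metal through its carbonyl oxygen, perhaps slightly uphill from strain, though a hydrogen contact from the acid might offset that.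

OrbMol v2 approximates ωB97M-V/def2-TZVPD, and a small network trained at that level on like steps corrected the electronic energies. Electronic energies include no zero-point energy, while a hydrogen moves in this step. Gas-phase electronic energy is meant, measured from the first minimum. The path crosses a saddle point 9.1 kcal/mol above the start. The path started from one starting conformer. The barrier is counted from the form with one free carboxylate arm, not from the chelate. The guess for the barrier, 16.0 kcal/mol, ended up 6.9 kcal/mol too high. The end lies 9.2 kcal/mol below the start, and the guess for end minus start, 1.0 kcal/mol, turned out 10.2 kcal/mol too high.

Rh1-C6 is 3.59 Å in the reactant form, 2.21 Å at the saddle and 2.01 Å in the product form, and the guess of 2.25 Å for Rh1-C6 at the transition state proved 0.04 Å too long. In the reactant form C6-H6 is 1.08 Å, at the saddle point 1.30 Å, and for C6-H6 at the saddle the forecast stood at 1.35 Å, 0.05 Å too long. H6-O5 goes from 1.33 Å at the transition state to 0.98 Å in the product form. At the transition state the angle C6-H6-O5 comes to 168°. The end form holds the acid on Rh1 through O3 and closes a metallacycle through N4 and C6. In the reactant form Rh1-O3 is 2.05 Å, at the saddle point 2.11 Å, in the product form 2.19 Å. The angle O3-Rh1-C6 measures 94° in the transition structure. At the transition state the angle N4-Rh1-C6 is 76°, in the product form 79°.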